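`CCC[N+:5]([B-:3](Cl)(Cl)[CH2:2][CH:4]=[CH2:6])=[CH2:8]`

Let us start with what sits on the board. B3 carries two chlorine atoms and an allyl group, attached through its methylene end C2, and it is bonded to N5. N5 bears a propyl group and a double bond to the methylene carbon C8. B3 has a formal negative charge and N5 a formal positive one. The other end of the allyl group, C6, is a terminal alkene carbon, joined by its double bond to C4.

We write the step out in full: `CCC[N+:5]([B-:3](Cl)(Cl)[CH2:2][CH:4]=[CH2:6])=[CH2:8]>>CCC[N:5]([B:3](Cl)Cl)[CH2:8][CH2:6][CH:4]=[CH2:2]`.

The step drawn here, read from left to right, is a transfer of the allyl group from boron to the imine carbon within the adduct of an allylborane with an imine, over a ring of six, giving an aminoborane.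

Reading the two sides against each other, the new bond C6-C8 forms and C2-B3 breaks. C6-C4 drops to a single bond, C4-C2 rises to a double bond, and N5-C8 drops to a single bond. The product as drawn carries no formal charges. At the saddle point the reacting atoms form a ring of six, in a chair.

How high is that saddle point above the reactant? And what becomes of the answer as we change the kind of energy we quote?

The setting, unless another is named: electronic energy, ωB97M-V/def2-TZVP//B3LYP-D3(BJ)/def2-SVP, the gas phase, with a barrier measured from the reactant at its lowest located minimum.

The calculation places the saddle point at a barrier of 9.2 kcal/mol above the reactant at its lowest located minimum, in electronic energy at ωB97M-V/def2-TZVP//B3LYP-D3(BJ)/def2-SVP in the gas phase. Next on the board goes a barrier of 9.5 kcal/mol above the reactant at its lowest located minimum, in electronic energy with zero-point energy at ωB97M-V/def2-TZVP//B3LYP-D3(BJ)/def2-SVP in the gas phase. Then comes a barrier of 8.7 kcal/mol above the reactant at its lowest located minimum, in enthalpy at ωB97M-V/def2-TZVP//B3LYP-D3(BJ)/def2-SVP in the gas phase. The harmonic treatment of the vibrations brings us to a barrier of 10.6 kcal/mol above the reactant at its lowest located minimum, in free energy (harmonic, 1 atm) at ωB97M-V/def2-TZVP//B3LYP-D3(BJ)/def2-SVP in the gas phase.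

The treatment of low modes after Grimme places each vibration's entropy between that of a harmonic oscillator and that of a free rotor, closer to the rotor the softer the vibration, and it leaves zero-point energy and enthalpy harmonic.

With that treatment we write a barrier of 10.3 kcal/mol above the reactant at its lowest located minimum, in free energy (low modes after Grimme, 1 atm) at ωB97M-V/def2-TZVP//B3LYP-D3(BJ)/def2-SVP in the gas phase.

What about the standard state? For the harmonic treatment we now have a barrier of 10.6 kcal/mol above the reactant at its lowest located minimum, in free energy (harmonic, 1 M) at ωB97M-V/def2-TZVP//B3LYP-D3(BJ)/def2-SVP in the gas phase. Its partner with the low modes treated after Grimme is a barrier of 10.3 kcal/mol above the reactant at its lowest located minimum, in free energy (low modes after Grimme, 1 M) at ωB97M-V/def2-TZVP//B3LYP-D3(BJ)/def2-SVP in the gas phase.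

Where does the step lead?

We note a -19.9 kcal/mol reaction energy between the minima at the two ends of the path, in electronic energy at B3LYP-D3(BJ)/def2-SVP in the gas phase.

We close on a -19.7 kcal/mol reaction energy between the minima at the two ends of the path, in electronic energy at ωB97M-V/def2-TZVP//B3LYP-D3(BJ)/def2-SVP in the gas phase.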